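Here is the step, and your task is to name the bonds that must be made and broken, atom label by atom label: `C[C:6](C)=[S+:5][O-:1].FC(F)(F)[C:2]1=[CH:3]CCC1>>C[C:6]1(C)[S:5][O:1][C@:2]2(C(F)(F)F)CCC[C@H:3]12`. The step drawn here, read from left to right, is a 1,3-dipolar cycloaddition of a sulfine (a thiocarbonyl oxide) to an alkene. The ring that holds the reacting double bond sits under the dipole's middle atom, and the group on that ring's reacting carbon points away from that atom. What do you have on the left? The first molecule, `C[C:6](C)=[S+:5][O-:1]`, has C6 carrying two methyl groups and double-bonded to S5; S5 bears a formal positive charge and a single bond to O1, which bears a formal negative charge. The second, `FC(F)(F)[C:2]1=[CH:3]CCC1`, is a cyclopentene with a trifluoromethyl group on C2 and one hydrogen on C3, and these two atoms are the carbons of its double bond. And on the right? The product, `C[C:6]1(C)[S:5][O:1][C@:2]2(C(F)(F)F)CCC[C@H:3]12`, has no formal charges, and it is a bicycle: a five-membered ring of carbon, sulfur and oxygen atoms shares one bond with a five-membered ring of carbons. Which bonds are new? C6-C3 forms, and O1-C2 forms. Which are gone? The double bonds: C6-S5 drops to a single bond, and C3-C2 drops to a single bond. What does each reacting carbon of the ring carry in the product? C2 carries O1, C3, the trifluoromethyl group and a ring methylene; C3 carries C6, C2, a hydrogen and a ring methylene. Both levels are run on one set of geometries, from B3LYP-D3(BJ)/def2-SVP; a reaction energy is the difference between the separate, relaxed molecules of the two sides; the energies are electronic, in the gas phase. For this step the calculation gives a reaction energy of -41.5 kcal/mol at B3LYP-D3(BJ)/def2-SVP and of -33.9 kcal/mol at ωB97M-V/def2-TZVP; that is a shift of +7.6 kcal/mol. Within the class, over 512 counted steps, the median shift is +8.1 kcal/mol, with eight of ten between +6.5 kcal/mol and +9.6 kcal/mol; this step is not among those counted; it lies inside that span. With a further step of this class in hand, the reaction energy at ωB97M-V/def2-TZVP is estimated as the one at B3LYP-D3(BJ)/def2-SVP plus 8.1 kcal/mol, with a margin of 1.6 kcal/mol, as far as that span reaches from the median; the margin tells how well the one level can stand in for the other in this class, not how accurate either is. For this step the rule yields -41.5 kcal/mol plus 8.1 kcal/mol, that is -33.4 kcal/mol, where ωB97M-V/def2-TZVP gives -33.9 kcal/mol, a gap of 0.5 kcal/mol, inside the margin.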